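Student: When this nitrone adds to the butenolide, what happens to the atoms along the way, and how high is the climb?

Tutor: Begin at the reactant end, where all bonds are still those of the drawn structures. One molecule is `C1CC1[N+:8](=[CH2:6])[O-:3]`. Its nitrogen N8 carries a cyclopropyl group, a formal positive charge, a double bond to the methylene carbon C6, and a single bond to the oxygen O3, which bears the formal negative charge. The other molecule is `O=C1OC[CH:4]=[CH:5]1`, a lactone ring of five atoms as drawn, with a double bond between C4 and C5. C5 is the carbon next to the carbonyl group, and C4 is joined to the methylene group that leads on to the ring oxygen.

Now look at the product, `O=C1OC[C@@H:4]2[O:3][N:8](C3CC3)[CH2:6][C@H:5]12`. C6-C5 forms and O3-C4 forms. C6-N8 drops to a single bond, and C5-C4 drops to a single bond. The atoms O3, N8, C6, C5 and C4 end up in a new ring, fused to the lactone along C4 and C5. At the transition state the reacting atoms form a ring of five atoms, and the arrangement is endo.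

That leaves open questions. Do the two new bonds change together or one after the other? Where on the path does the transition state lie? How high is the barrier?

Two conventions come in here. For the energies, the level is B3LYP-D3(BJ)/def2-SVP in the gas phase and the energies are given in electronic energy, unless something else is named; a barrier is counted from the complex of the two partners. For the bonds, bond orders are Wiberg bond orders in the IAO basis and charges are IAO charges.

Let us walk the path and stop where the two ends of the nitrone stand opposite the two alkene carbons; watch the two distances and their bond orders. The calculation finds that 51% into the stretch of the path in which the bonds change, the electronic energy at B3LYP-D3(BJ)/def2-SVP in the gas phase stands at 12.8 kcal/mol above the complex of the two partners; C6-C5 is 2.24 Å long (bond order 0.31), O3-C4 is 2.03 Å long (0.36).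

Where is the top? In the computed path, the transition state comes at 56% of the stretch of the path in which the bonds change. As for its character, judged by how far the bond changes have come, the transition state is central.

That brings us to your question on the height. The saddle point gives a barrier of 13.2 kcal/mol in electronic energy above the complex of the two partners at B3LYP-D3(BJ)/def2-SVP in the gas phase. With the energy taken again on the same geometry, the result is a barrier of 15.9 kcal/mol in electronic energy above the complex of the two partners at ωB97M-V/def2-TZVP//B3LYP-D3(BJ)/def2-SVP in the gas phase.

Next, go over the top toward the product end and look at the same two contacts again, now inside the closing ring. There, 96% into the stretch of the path in which the bonds change, the electronic energy at B3LYP-D3(BJ)/def2-SVP in the gas phase stands at 12.0 kcal/mol below the complex of the two partners; C6-C5 is 1.67 Å long (bond order 0.89), O3-C4 is 1.55 Å long (0.87).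

What remains is the question of sequence. On the overall course, the path has a single stage. As for the two new bonds, along the path O3-C4 and C6-C5 change together.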